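Student: In this fragmentation, which bonds have to change, and how high is the climb from the keto acid to the two products?

Start with the drawing of the reactant, `C[C:5](=O)[CH:7](N)[C:8](=O)[OH:6]`. The central carbon C7 carries an amino group and one hydrogen. On one side it is joined to C5, the carbon of a ketone that also bears a methyl group. On the other side it is joined to C8, the carbon of the carboxyl group, whose hydroxyl oxygen is O6. The products are `N[CH:7]=[C:8]=O` and `C[C:5](=O)[OH:6]`. Comparing the two sides of the equation, C5-O6 forms, C7-C5 breaks and C8-O6 breaks. The hydroxyl hydrogen stays on O6 throughout. The four atoms C5, C7, C8 and O6 make up the ring of the transition state.

What would one expect from the structures alone? A forecaster who saw no numbers reasoned that the hydroxyl oxygen would add to the ketone carbon as in an ordinary carbonyl addition. It therefore expected the new carbon-oxygen bond to change ahead of the loss of the old one at the carboxyl carbon. The forecaster pictured an addition-like portion and then a fragmentation-like portion over a single saddle, and it expected the path to run in two stages. The forecaster thought that a four-membered ring and the breaking of two sigma bonds against the making of one should make the climb costly. It expected the amino group and the formation of the acid product to ease that cost. The forecaster judged that the transition state should sit in the middle of the path, since it expected the new bond to be ahead while the two cleavages would be partway done.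

Now follow the path itself. Two conventions come before the numbers. For the energies, the level is B3LYP-D3(BJ)/def2-SVP in the gas phase and the energies are given in electronic energy, unless something else is named; a barrier is counted from the minimum at the reactant end of the path. For the bonds, the charges are IAO charges and the bond orders are of Wiberg's kind, in the IAO basis.

Look at the three changing bonds near the reactant end of the stretch: at 24% of the stretch of the path in which the bonds change the electronic energy at B3LYP-D3(BJ)/def2-SVP in the gas phase is 38.0 kcal/mol above the minimum at the reactant end of the path, with C5-O6 at 2.06 Å (bond order 0.13), C7-C5 at 1.58 Å (0.87), C8-O6 at 1.53 Å (0.81).

Where does the top of the path lie? The calculation places it as follows: the transition state lies at 64% of the stretch of the path in which the bonds change. On its position, the blind forecast that the transition state would be central holds: judged by how far the bond changes have come, the transition state is central.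

How high is that top? The calculation gives a barrier of 72.1 kcal/mol in electronic energy above the minimum at the reactant end of the path at B3LYP-D3(BJ)/def2-SVP in the gas phase. A second energy on the same geometry gives a barrier of 72.1 kcal/mol in electronic energy above the minimum at the reactant end of the path at ωB97M-V/def2-TZVP//B3LYP-D3(BJ)/def2-SVP in the gas phase. On the height, the blind forecast of 47.0 kcal/mol for the barrier in electronic energy above the minimum at the reactant end of the path at B3LYP-D3(BJ)/def2-SVP in the gas phase came out 25.1 kcal/mol too low.

Next, look at the product end, where the acid and the ketene fragment have come apart: at 100% of the stretch of the path in which the bonds change the electronic energy at B3LYP-D3(BJ)/def2-SVP in the gas phase is 47.8 kcal/mol above the minimum at the reactant end of the path, with C5-O6 at 1.37 Å (bond order 1.02), C7-C5 at 2.41 Å (0.06), C8-O6 at 2.47 Å (0.02).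

Do the bonds change one after the other? For the two bonds that break, the calculation finds that along the path C7-C5 lags behind C8-O6. On the two bonds to O6, the blind forecast that C5-O6 would change before C8-O6 along the path stays open: the calculation does not settle it. On the shape of the path as a whole, the forecast that the path would run in two stages does not hold: the path runs in one stage.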